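Before any energy, what has to be known is what sits on the reacting atoms. Take the acetyl(methyl)amino member as drawn: `CC(=O)N(C)[C:6]1=[C:4](C(F)(F)F)[N:8](C)[C:3](=[O:7])[C:1]1=O>>CC(=O)N(C)[C:6](/[C:4](C(F)(F)F)=[N:8]/C)=[C:1]=O.[C-:3]#[O+:7]`. The ring has five atoms: C1, C3, N8, C4 and C6. C1 and C3 are neighbouring carbonyl carbons, with O7 on C3. N8 carries a methyl group, C4 carries a trifluoromethyl group, and C6 carries the group that varies. C6 is double-bonded to C4 and singly bonded to C1.

What must change? N8-C3 breaks and C3-C1 breaks, two bonds in all, and no bond forms. C3 leaves with O7 as carbon monoxide, and C3-O7 rises to a triple bond. In the open chain that remains, C1-C6 rises to a double bond, N8-C4 rises to a double bond, and C6-C4 drops to a single bond. That chain is `C/[N:8]=[C:4](/[C:6](=[C:1]=O)N(C)C(C)=O)C(F)(F)F`, and C1 is now the central carbon of a ketene.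

What differs from member to member? Only the group on C6, an atom that stands directly beside C1 and C4. The useful question is which atom each group puts on C6. In `CC(=O)N(C)[C:6]1=[C:4](C(F)(F)F)[N:8](C)[C:3](=[O:7])[C:1]1=O` it is a nitrogen, which also bears a methyl group and an acetyl group. In `COC(=O)C[C:6]1=[C:4](C(F)(F)F)[N:8](C)[C:3](=[O:7])[C:1]1=O` it is a methylene carbon, and the ester group stands on that methylene. In `C[N:8]1[C:3](=[O:7])[C:1](=O)[C:6]([Si](C)(C)C)=[C:4]1C(F)(F)F` it is a silicon with three methyl groups. In `CC(C)O[C:6]1=[C:4](C(F)(F)F)[N:8](C)[C:3](=[O:7])[C:1]1=O` and `C[N:8]1[C:3](=[O:7])[C:1](=O)[C:6](Oc2ccccc2)=[C:4]1C(F)(F)F` it is an oxygen, bearing an isopropyl group in the one and a phenyl ring in the other. That makes four kinds of atom on C6, with two members sharing one.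

Can the structures alone rank the five? One forecast made from them is worth setting down. The forecaster reasoned that the ranking would turn on two things: how much each group would stabilise the reactant through conjugation with the C1 carbonyl (a mistaken premise, since a donor on C6 is only cross-conjugated with that carbonyl and donates towards C4), and how it would treat the ketene being born at C1. The forecaster expected that the trimethylsilyl member would have the lowest barrier because silicon would offer the reactant no lone pair and would suit the forming ketene. The forecaster judged that the methylene of the (methoxycarbonyl)methyl group would insulate the ring and place that member second. From the supposed conjugation with the C1 carbonyl, the forecaster argued that the three heteroatom groups would lock extra stabilisation into the dione that would have to be partly surrendered. The forecaster thought that the acetyl(methyl)amino member would come third because its nitrogen lone pair would be shared with the acetyl carbonyl. The forecaster reasoned that the phenyl ring would draw on the oxygen lone pair and leave the phenoxy member fourth. The forecaster expected that the isopropoxy group would be the strongest donor and would give the highest barrier.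

A ranking like that can only be tested against computed barriers. Barriers are counted from the reactant at its lowest located minimum; unless something else is named they are given in electronic energy, in the gas phase, at ωB97M-V/def2-TZVP//B3LYP-D3(BJ)/def2-SVP. The blind forecast that the barriers would rise in the order the trimethylsilyl member, the (methoxycarbonyl)methyl member, the acetyl(methyl)amino member, the phenoxy member and the isopropoxy member does not hold: in rising order of the barrier in electronic energy above the reactant at its lowest located minimum at ωB97M-V/def2-TZVP//B3LYP-D3(BJ)/def2-SVP in the gas phase: the trimethylsilyl member, 43.9 kcal/mol; the acetyl(methyl)amino member, 47.1 kcal/mol, and the phenoxy member, 47.4 kcal/mol, about the same; the (methoxycarbonyl)methyl member, 48.7 kcal/mol; the isopropoxy member, 50.1 kcal/mol.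

How wide is that window? The five members span a range of 6.2 kcal/mol between the lowest and the highest value of the barrier in electronic energy above the reactant at its lowest located minimum at ωB97M-V/def2-TZVP//B3LYP-D3(BJ)/def2-SVP in the gas phase in the series.

A sceptic now asks what moves along with those barriers, one quantity at a time. Begin with the cost of the whole change, from the ring to the separated molecules. In rising order of the reaction energy in electronic energy between the separate, relaxed molecules of the two sides at ωB97M-V/def2-TZVP//B3LYP-D3(BJ)/def2-SVP in the gas phase: the trimethylsilyl member, 21.5 kcal/mol; the acetyl(methyl)amino member, 30.1 kcal/mol, and the (methoxycarbonyl)methyl member, 30.5 kcal/mol, about the same; the phenoxy member, 34.3 kcal/mol; the isopropoxy member, 35.4 kcal/mol.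

Does the reaction energy go along with the barrier here?

Among the five members, in seven of the eight pairs that differ in both, the lower barrier in electronic energy above the reactant at its lowest located minimum at ωB97M-V/def2-TZVP//B3LYP-D3(BJ)/def2-SVP in the gas phase goes with the lower reaction energy between the separate, relaxed molecules of the two sides, in the other one with the higher; in one further pair the barrier differs though the reaction energy does not.

Now the saddle point itself. How far apart are C3 and C1 there? In rising order of the length of C3-C1 at the transition state: the trimethylsilyl member, 2.19 Å; the acetyl(methyl)amino member, 2.25 Å; the (methoxycarbonyl)methyl member, 2.32 Å, and the phenoxy member, 2.33 Å, and the isopropoxy member, 2.34 Å, about the same.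

Does the C3-C1 distance at the transition state go along with the barrier?

Among the five members, in every pair that differs in both, the lower barrier in electronic energy above the reactant at its lowest located minimum at ωB97M-V/def2-TZVP//B3LYP-D3(BJ)/def2-SVP in the gas phase goes with the shorter C3-C1 distance at the transition state; in three further pairs the barrier differs though that distance does not.

The other breaking bond needs the same check. The optimised structures have N8-C3 at 2.03 Å at the transition state of the trimethylsilyl member and N8-C3 at 2.15 Å at the transition state of the (methoxycarbonyl)methyl member. The remaining three have N8-C3 at 2.18 Å at the transition state of the acetyl(methyl)amino member, N8-C3 at 2.19 Å at the transition state of the phenoxy member and N8-C3 at 2.20 Å at the transition state of the isopropoxy member.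

Does the N8-C3 distance at the transition state go along with the barrier?

Among the five members, in five of the six pairs that differ in both, the lower barrier in electronic energy above the reactant at its lowest located minimum at ωB97M-V/def2-TZVP//B3LYP-D3(BJ)/def2-SVP in the gas phase goes with the shorter N8-C3 distance at the transition state, in the other one with the longer; in three further pairs the barrier differs though that distance does not.

Bond orders come next. By bond order is meant the Wiberg bond order in the IAO basis, at B3LYP-D3(BJ)/def2-SVP. How much of its change has N8-C3 made at the saddle point? In rising order of the share of its change in bond order that N8-C3 has made at the transition state: the trimethylsilyl member, 70%; the (methoxycarbonyl)methyl member, 76%, and the acetyl(methyl)amino member, 79%, and the isopropoxy member, 80%, and the phenoxy member, 80%, about the same.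

Turning to C3-C1, C3-C1 has made 67% of its change in bond order at the transition state of the trimethylsilyl member, and C3-C1 has made 72% of its change in bond order at the transition state of the acetyl(methyl)amino member. Next, C3-C1 has made 77% of its change in bond order at the transition state of the (methoxycarbonyl)methyl member, and C3-C1 has made 77% of its change in bond order at the transition state of the phenoxy member. C3-C1 has made 78% of its change in bond order at the transition state of the isopropoxy member.

Where, then, does the saddle point stand on the path from ring to open chain? The transition state is late in all five members.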